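`c1c(C)c(oc1)C(=O)N1Cc2n(CCC1)n[c:5](c2)[NH:6][C:3]([c:2]1cccc[cH:1]1)=[O:7]`

A furan ring bearing a methyl group is linked through a carbonyl group to a nitrogen of a seven-membered ring, and that ring is fused to a pyrazole. The pyrazole carbon C5 carries the amide nitrogen N6, and the carbonyl carbon C3 on N6 carries a phenyl ring through C2. `c1c(C)c(oc1)C(=O)N1Cc2n(CCC1)n[c:5](c2)[NH:6][C:3]([c:2]1cccc[cH:1]1)=[O:7]` The moving part is the bond C3-N6. The motion is a turn about the carbon-nitrogen bond in an N-aryl amide. On N6 sit C5 and H6, and on C3 sit O7 and C2. Both geometries and energies were taken from the neural network potential OrbMol v2.

The forecaster, given the structures, the kind of step and a remark on the starting form but no number, read C3-N6 as the partial double bond of a secondary amide and took the step as a trans-to-cis isomerisation. It judged the start to be the preferred form, with the pyrazole conjugated with the amide and the ring hydrogen beside C5 touching O7 weakly. At the saddle point it pictured the nitrogen lone pair leaving the carbonyl system and N6 pyramidalising. Because the heteroaryl ring already shared that lone pair and the benzoyl group competed by donating to the carbonyl, it placed the barrier below that of a simple alkyl amide. For the end form it pictured the pyrazole pushed against the phenyl ring, with one or both rings twisting, the contact with O7 lost and no new hydrogen bond in compensation, and it therefore placed that form above the start. It treated the fused ring and the furoyl group as remote, and it had C3-N6 stretch almost to a single bond at the transition state.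

Values are gas-phase electronic energy, measured from the starting minimum. The computed path passes through a climb of 16.6 kcal/mol to the saddle point. The barrier comes from one starting conformer. Counted from the start, the final form is 2.8 kcal/mol higher, which leaves a return barrier of 13.8 kcal/mol. C5 and H6 trade places: C5 is on the side of O7 at the outset, H6 at the finish. The dihedral angle O7-C3-N6-H6 is about -175° at the outset, 71° at the top and about 0° at the finish. At the top the torsion angle O7-C3-N6-C5 comes to -56°; it is about 0° at the outset and about -155° at the finish. At the top both groups on N6 lean toward O7, one on each face of the carbonyl plane. At the outset C3-N6 is 1.36 Å, at the top 1.45 Å, at the finish 1.38 Å. At the outset the angle sum at N6 is 360°, at the top about 335°, at the finish 356°. C3-O7 comes to 1.20 Å at the top, against 1.22 Å at the outset and 1.21 Å at the finish. C5-N6 turns as well on the way, and a turn about C3-C2 comes with the motion. At the top the twist about C3-C2 (zero when flat) comes to about 10°; it is about 30° at the outset and about 30° at the finish. C3-C2 runs from 1.50 Å at the outset to 1.49 Å at the top and to 1.50 Å at the finish. OrbMol v2 approximates ωB97M-V/def2-TZVPD. The forecast can now be scored. The guess for the barrier, 16.5 kcal/mol, lay 0.1 kcal/mol too low. For end minus start the guess was 3.5 kcal/mol, 0.7 kcal/mol too high. The guess for the axis at the transition state, 1.44 Å, proved 0.01 Å too short. One further route remains open. Only one of the two ways over the top was followed.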